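Across the five cycloadditions of the kind `C=CC[N:7]=[N+:2]=[N-:5].Fc1ccccc1[C:4]#[CH:9]>>C=CC[n:7]1[n:2][n:5][cH:9][c:4]1-c1ccccc1F`, which differ in the group on N7, how high is the barrier, and which other quantity changes from member to member along with it?

Two new bonds have to be made, N7-C4 and N5-C9, and both close in the same step. Neither molecule has to give up an atom. The three nitrogens N7, N2 and N5 stand in a chain, and the two ends of that chain take up the two carbons of the triple bond: N7 binds C4, the carbon that carries the fluorophenyl ring, and N5 binds C9, the carbon that carries a hydrogen. C4-C9 is drawn as a triple bond in `[CH:9]#[C:4]c1ccccc1F`, and N7-N2 and N2-N5 are drawn as double bonds in `C=CC[N:7]=[N+:2]=[N-:5]`. All three stand as ring bonds in the product `C=CC[n:7]1[n:2][n:5][cH:9][c:4]1-c1ccccc1F`, whose five-membered ring runs through N7, N2, N5, C9 and C4.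

The partner `[CH:9]#[C:4]c1ccccc1F` is the same throughout. What differs is the group on N7: allyl in `C=CC[N:7]=[N+:2]=[N-:5]`, vinyl in `C=C[N:7]=[N+:2]=[N-:5]`, methyl in `C[N:7]=[N+:2]=[N-:5]`, methoxymethyl in `COC[N:7]=[N+:2]=[N-:5]` and ethyl in `CC[N:7]=[N+:2]=[N-:5]`. The varied group therefore sits directly on a reacting atom, at one end of the new bond N7-C4, and in the product it stands on the ring nitrogen beside the carbon that bears the fluorophenyl ring.

As drawn, the members sort by the carbon bound to N7. In the vinyl member that carbon belongs to a double bond. In the other four it is saturated: a carbon with three hydrogens in the methyl member, and a methylene carbon in the allyl, methoxymethyl and ethyl members. The neighbour of that methylene carbon is a doubly bonded carbon in the allyl member, an oxygen in the methoxymethyl member and a methyl end in the ethyl member.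

How high is the barrier for each of these groups? What follows is electronic energy at ωB97M-V/def2-TZVP on geometries from B3LYP-D3(BJ)/def2-SVP in the gas phase, with each barrier counted from the separated molecules, wherever nothing else is named. For the group with its double bond directly on N7, the highest barrier in electronic energy above the separated molecules at ωB97M-V/def2-TZVP//B3LYP-D3(BJ)/def2-SVP in the gas phase in the series is 20.0 kcal/mol, for the vinyl member. For the allyl group there is an 18.5 kcal/mol barrier in electronic energy above the separated molecules at ωB97M-V/def2-TZVP//B3LYP-D3(BJ)/def2-SVP in the gas phase for the allyl member. With the methyl group the calculation gives an 18.8 kcal/mol barrier in electronic energy above the separated molecules at ωB97M-V/def2-TZVP//B3LYP-D3(BJ)/def2-SVP in the gas phase for the methyl member. Of the two members that remain, the barrier in electronic energy above the separated molecules at ωB97M-V/def2-TZVP//B3LYP-D3(BJ)/def2-SVP in the gas phase for the methoxymethyl member, 17.4 kcal/mol, and that for the ethyl member, 18.2 kcal/mol, are about the same. The series as a whole spans a range of 2.6 kcal/mol between the lowest and the highest value of the barrier in electronic energy above the separated molecules at ωB97M-V/def2-TZVP//B3LYP-D3(BJ)/def2-SVP in the gas phase in the series.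

Which quantity changes along with these barriers? Take the reaction energy, given that every member closes the same ring. In rising order of the reaction energy in electronic energy between the separate, relaxed molecules of the two sides at ωB97M-V/def2-TZVP//B3LYP-D3(BJ)/def2-SVP in the gas phase: the ethyl member, -75.5 kcal/mol, and the methyl member, -75.5 kcal/mol, and the allyl member, -75.3 kcal/mol, and the methoxymethyl member, -74.7 kcal/mol, about the same; the vinyl member, -71.3 kcal/mol.

Now the transition state itself. Which of the two new bonds is the shorter at that point, and does the answer change with the group on N7? Beginning with the vinyl and methyl groups, N7-C4 at the transition state of the vinyl member, 2.27 Å, is longer than N5-C9, 2.09 Å, and N7-C4 at the transition state of the methyl member, 2.25 Å, is longer than N5-C9, 2.11 Å. The methylene groups that carry an oxygen or a methyl end come next: N7-C4 at the transition state of the methoxymethyl member, 2.23 Å, is longer than N5-C9, 2.12 Å, and N7-C4 at the transition state of the ethyl member, 2.24 Å, is longer than N5-C9, 2.12 Å. The allyl group remains: N5-C9 at the transition state of the allyl member, 2.14 Å, is shorter than N7-C4, 2.22 Å.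

A length is one measure. How far has each bond come on its way from the two molecules to the product? By bond order is meant the Wiberg bond order in the IAO basis, at B3LYP-D3(BJ)/def2-SVP. Starting again from the allyl group, N7-C4 has made 20% of its change in bond order at the transition state of the allyl member, and N5-C9 has made 24% of its change in bond order. The calculation adds a verdict on this pair: at the transition state of the allyl member, N5-C9 and N7-C4 are about equally far along. The vinyl group gives the counterpart: N7-C4 has made 19% of its change in bond order at the transition state of the vinyl member, and N5-C9 has made 25% of its change in bond order.

Where, then, does the saddle point lie along the path for the series as a whole? The transition state is early in all five members.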